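Question: for the loss of dihydrogen from `C[C@H:7]1C[N:3]1[CH3:1]`, which bonds change, and what barrier does each level of theory assign to the step?

Answer. Two bonds have to be given up and one has to be made. C1-H1, a bond of the methyl group on N3, breaks. C7-H7, the bond from the ring carbon that also carries the other methyl group, breaks as well. H7-H1 forms, and with it the two hydrogen atoms leave as `[H][H]`. With its labels the whole step is written `C[C@H:7]1C[N:3]1[CH3:1]>>C[C:7]1=[N+:3]([CH2-:1])C1.[H][H]`.

The starting molecule is a three-membered ring made of one nitrogen and two carbons. N3 sits between C1 and C7, so the two departing hydrogens come from the two carbons on either side of the nitrogen. The ring stays closed in the product `[CH2-:1][N+:3]1=[C:7](C)C1`. As drawn, C7 now has a double bond to N3, the nitrogen bears a positive formal charge, and C1 remains as a methylene end with a negative formal charge. The neutral reactant thus turns into a species with separated formal charges plus a small molecule.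

What is open cannot be read off the drawings. How high is the saddle point of this step? How far apart in energy are the two ends of the path? And by how much does the number differ when the same structures are evaluated at another level?

An energy needs its convention before it means anything: barriers are counted from the minimum at the reactant end of the path; unless something else is named they are given in electronic energy, in the gas phase, at B3LYP-D3(BJ)/def2-SVP. The saddle point and both minima were optimised at this level, and every other level named below is a single point on those structures. For the climb the calculation finds an 81.1 kcal/mol barrier in electronic energy above the minimum at the reactant end of the path at B3LYP-D3(BJ)/def2-SVP in the gas phase. Between reactant and products it puts a reaction energy in electronic energy between the minima at the two ends of the path at B3LYP-D3(BJ)/def2-SVP in the gas phase that comes to 70.1 kcal/mol.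

The levels now come in turn, beginning with the one that keeps the basis set of the geometry. There the step has an 82.5 kcal/mol barrier in electronic energy above the minimum at the reactant end of the path at B3LYP/def2-SVP//B3LYP-D3(BJ)/def2-SVP in the gas phase. As for the difference, going from B3LYP-D3(BJ)/def2-SVP to B3LYP/def2-SVP//B3LYP-D3(BJ)/def2-SVP, in electronic energy in the gas phase, raises the barrier, counted from the minimum at the reactant end of the path, by 1.4 kcal/mol.

Next come the two levels with the other basis set. One of them assigns an 89.8 kcal/mol barrier in electronic energy above the minimum at the reactant end of the path at M06-2X/def2-TZVP//B3LYP-D3(BJ)/def2-SVP in the gas phase, along with a reaction energy in electronic energy between the minima at the two ends of the path at M06-2X/def2-TZVP//B3LYP-D3(BJ)/def2-SVP in the gas phase that comes to 75.4 kcal/mol. Against the geometry's own level, going from B3LYP-D3(BJ)/def2-SVP to M06-2X/def2-TZVP//B3LYP-D3(BJ)/def2-SVP, in electronic energy in the gas phase, raises the barrier, counted from the minimum at the reactant end of the path, by 8.7 kcal/mol.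

The remaining level yields a 90.2 kcal/mol barrier in electronic energy above the minimum at the reactant end of the path at ωB97M-V/def2-TZVP//B3LYP-D3(BJ)/def2-SVP in the gas phase. Its ends of the path are separated by a reaction energy in electronic energy between the minima at the two ends of the path at ωB97M-V/def2-TZVP//B3LYP-D3(BJ)/def2-SVP in the gas phase that comes to 77.9 kcal/mol. Going from B3LYP-D3(BJ)/def2-SVP to ωB97M-V/def2-TZVP//B3LYP-D3(BJ)/def2-SVP, in electronic energy in the gas phase, raises the barrier, counted from the minimum at the reactant end of the path, by 9.2 kcal/mol.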